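Student: In `O=[S@:2](c1ccccc1)[O:6][CH2:5][C:1](c1ccoc1)=[CH2:4]>>O=[S:2](c1ccccc1)([CH2:4][C:1](c1ccoc1)=[CH2:5])=[O:6]`, which bonds have to be made and broken, and how high is the barrier?

Tutor: C4-S2 forms and C5-O6 breaks: those are the two bonds to make and to break. As drawn, from left to right, this step is a [2,3] rearrangement of an allyl sulfinate to an allyl sulfone.

Take the reactant `[CH2:4]=[C:1]([CH2:5][O:6][S@:2](=O)c1ccccc1)c1ccoc1` atom by atom. S2 carries a phenyl ring, one doubly bound oxygen without a label, and O6 through a single bond. O6 is bonded to the methylene carbon C5, and C5 is attached to C1. C1 is an alkene carbon: it bears a furan ring, and its double bond goes to the terminal methylene carbon C4.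

In the product `[CH2:5]=[C:1]([CH2:4][S:2](=O)(=[O:6])c1ccccc1)c1ccoc1`, S2 carries the phenyl ring, the unlabelled oxygen, O6 and C4, with both oxygens doubly bound. S2 has three neighbours in the reactant and four in the product. The reactant's S2 is drawn with a defined configuration, and the product's S2 is drawn with none. C4 is now a methylene carbon between S2 and C1, and C5 is the terminal methylene carbon.

C4-C1 drops to a single bond. C1-C5 rises to a double bond, and O6-S2 rises to a double bond. At the saddle point the reacting atoms S2, O6, C5, C1 and C4 form a ring of five atoms.

The barriers told here are electronic energies, all at B3LYP-D3(BJ)/def2-SVP; nothing was optimised in a solvent model: the gas-phase geometries are kept, and the energy in such a model is computed on them as they are; a barrier is counted from the reactant at its lowest located minimum. For this step the calculation gives a barrier of 38.3 kcal/mol in the gas phase and of 36.7 kcal/mol in a conductor-like polarizable continuum model of toluene; that makes a shift of -1.6 kcal/mol. Looking at all 98 counted steps of this class, the median of the shifts is -1.7 kcal/mol, and -2.4 kcal/mol to -1.4 kcal/mol is the span of eight in ten; this step is not one of the counted; it lies within that span. With a further step of the class in view, to get the barrier in the conductor-like model of toluene, take 1.7 kcal/mol off the one in the gas phase, plus or minus 0.7 kcal/mol, the farthest that the span runs from its median; the margin is on the shift alone, not on how true the continuum model is. Taking this step as the case, 38.3 kcal/mol less 1.7 kcal/mol is 36.6 kcal/mol; the calculation in the conductor-like model of toluene gives 36.7 kcal/mol, a distance of 0.1 kcal/mol, inside the margin; had nothing been taken off, 1.6 kcal/mol would lie between the two.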